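In the reaction `CC(C)(C)[C:10]1=[CH:11][C@H:3]2[CH:8]=[CH:1][C@@H:7]1[CH2:5][CH2:6]2>>CC(C)(C)[c:10]1[cH:11][cH:3][cH:8][cH:1][cH:7]1.[CH2:5]=[CH2:6]`, the single substituent on the bicyclic reactant is a tert-butyl group, and it stands on C10, an alkene carbon bonded directly to the bridgehead C7. As drawn, from left to right, this step is a retro-Diels-Alder loss of an alkene from a bicyclooctadiene to an arene. The two bridgeheads of the reactant, C3 and C7, each carry one hydrogen, and three bridges of two carbons link them. The first bridge is made of C11 and C10, joined by a double bond, with C11 attached to C3 and C10 attached to C7. C11 bears one hydrogen, and C10 bears the tert-butyl group. The second bridge is made of C8 and C1, also joined by a double bond, with C8 attached to C3 and C1 attached to C7; each of these two carbons bears one hydrogen. The third bridge is saturated: the methylene carbons C5 and C6, with C6 attached to C3 and C5 attached to C7. Two bonds break, C3-C6 and C7-C5, and these detach the saturated bridge from both bridgeheads. C5-C6 rises to a double bond, and the two methylene carbons leave as ethene. C11-C10 and C1-C8, the two double bonds of the reactant, end as bonds of a new benzene ring, and C3-C11, C3-C8, C10-C7 and C7-C1, single as drawn in the reactant, gain double-bond character. In that ring, C10 bears the tert-butyl group and each of the other five carbons bears one hydrogen. The geometries come from B3LYP-D3(BJ)/def2-SVP; the barriers, electronic energies in the gas phase, count from the reactant at its lowest located minimum. Between B3LYP-D3(BJ)/def2-SVP and B3LYP-D3(BJ)/def2-TZVP this step's barrier moves by -2.7 kcal/mol: from 30.3 kcal/mol to 27.6 kcal/mol. Of its class 114 steps are computed alike: for them that move has a median of -2.5 kcal/mol, and eight of ten lie between -2.8 kcal/mol and -2.1 kcal/mol: this step lies inside that span. Add the class's median to a barrier at B3LYP-D3(BJ)/def2-SVP: in eight of ten or more of these steps the sum lay within 0.4 kcal/mol of the barrier at B3LYP-D3(BJ)/def2-TZVP; on a next step of the class allow for as much. This step's own sum, 27.8 kcal/mol, misses its barrier at B3LYP-D3(BJ)/def2-TZVP by 0.2 kcal/mol: within the allowance; without the median added the miss is 2.7 kcal/mol; this step is one of the 114 steps counted. B3LYP-D3(BJ)/def2-TZVP puts this step's barrier too low: on the same geometries ωB97M-V/def2-TZVP gives 36.7 kcal/mol.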